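The forecaster thought of a stabilised radical when it saw `C(O[C:2](C)[c:7]1ccccc1)CNC(c1ccccc1)=O.c1c(cccc1)S(=O)([CH:8]=[CH2:5])=O>>c1ccc(C(NCCO[C@@:2]([CH2:5][CH:8]S(=O)(c2ccccc2)=O)(C)[c:7]2ccccc2)=O)cc1`. The drawing shows an addition of a carbon radical to an alkene that carries an acceptor group. What can be read off the drawing? In the substrate, C2 bears a methyl group, a phenyl ring and an ether oxygen. C5 is the terminal carbon of the phenyl vinyl sulfone, and C8 carries the sulfonyl group. C2-C5 forms, C5-C8 becomes single, and the product has its unpaired electron on C8.

How high must the barrier be? The forecaster reasoned that the phenyl ring and the oxygen lone pair should make the radical unreactive. It argued that forming the new bond would sacrifice this stabilisation. The new radical should gain only modest help from the sulfonyl group. The forecaster thought that a quaternary centre at C2 would raise the barrier too. A polar match should work the other way. The forecaster reasoned that the oxygen should make the radical easily oxidised and that the sulfonyl group should lower the acceptor orbital of the alkene. It expected charge transfer to help at the saddle point.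

The reference point needs asking about as well. The forecaster expected the partners to attract each other through stacked rings and through contact between the amide hydrogen and the sulfonyl oxygens. It reasoned that part of this attraction should be lost at the transition state. Pyramidalising C2 should cost energy as well. The forecaster inferred a barrier clearly above that of a simple reactive alkyl radical.

And how far apart should C2 and C5 stand at the saddle point? The forecaster expected a stabilised radical and a moderately downhill step to give a transition state somewhat later than for a reactive radical. It reasoned that substantial separation should remain. It thought that the groups on C2 would discourage close approach.

Now the calculation. The neural network potential OrbMol v2 yielded coordinates and energies. Values are gas-phase electronic energy, measured from the two partners' complex.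

So how high is the climb? The step faces a barrier of 12.6 kcal/mol. The blind guess of 11.0 kcal/mol for the barrier turned out 1.6 kcal/mol too low. The barrier starts from a single conformer and arrangement of the partners, and a lower one may exist.

What does the reaction energy come to? The computation yields a -4.9 kcal/mol reaction energy, from one end of the path to the other.

Which geometries belong to these energies? The vinyl group of the sulfone has C5-C8 measuring 1.32 Å at the start of the path, C5-C8 at 1.37 Å at the saddle and C5-C8 at 1.48 Å at the product end of the path. The bond from C2 into the phenyl ring appears as C2-C7 at 1.41 Å in the path's first minimum, C2-C7 at 1.47 Å at the transition state and C2-C7 at 1.53 Å at the product end.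

What remains is the new bond itself. The optimised structures show C2-C5 at 1.56 Å at the path's end and C2-C5 at 2.13 Å at the saddle point. The guess of 2.27 Å for C2-C5 ended up 0.14 Å too long. The potential stands in for ωB97M-V with def2-TZVPD.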